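`CC[C:1]#[N+:7][CH2-:6].CC(=O)O[CH:3]=[CH2:2]>>CC[C:1]1=[N:7][CH2:6][CH2:2][C@H:3]1OC(C)=O`

`CC[C:1]#[N+:7][CH2-:6].C1CC1[CH:3]=[CH2:2]>>CC[C:1]1=[N:7][CH2:6][CH2:2][C@H:3]1C1CC1`

The pair shown is made of two reactions of a single class: each time, from left to right as drawn, a 1,3-dipolar cycloaddition of a nitrile ylide to an alkene.

The acetoxy member and the cyclopropyl member have the same nitrile ylide on the left-hand side: a chain C1, N7, C6 with an ethyl group on C1, a positive formal charge on N7 and a negative formal charge on C6. Beside it stands an alkene, with C3 doubly bonded to the methylene end C2. The right-hand side of each reaction is one molecule that holds a five-membered ring and carries no formal charges. Its ring runs C1, N7, C6, C2, C3 and back to C1. Two bonds are new: C1-C3 forms between the two substituted carbons, and C6-C2 forms between the two methylene ends. C3-C2 drops to a single bond. The link between C1 and N7 is drawn triple on the left and double on the right. No drawn link between two atoms is gone.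

The one group that is changed stands on C3: an acetoxy group, bonded through its ester oxygen, in the acetoxy member, and a cyclopropyl group, bonded through a ring carbon, in the cyclopropyl member. On the left-hand side, C3 bearing this group is an alkene carbon; on the right-hand side, it is a ring carbon joined to C1 and C2. On each side, the group sits directly on an atom whose bonds change.

The structures of reactants and products were optimised once, at B3LYP-D3(BJ)/def2-SVP, and both levels use them; gas phase and electronic energy are common to the four reaction energies; for both members the reaction energy is taken between the separate, relaxed molecules of the two sides, right-hand side less left-hand side; lower means further towards the negative; at 1.0 kcal/mol or less apart, two reaction energies are too close to call.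

At B3LYP-D3(BJ)/def2-SVP, -72.1 kcal/mol is computed as the reaction energy of the acetoxy member, -71.2 kcal/mol as that of the cyclopropyl member; neither is named as the lower, since 0.9 kcal/mol is too close to call.

Taken at B3LYP-D3(BJ)/def2-TZVP, the reaction energy is -67.0 kcal/mol in the acetoxy member's case and -65.8 kcal/mol in the cyclopropyl member's, so that the acetoxy member lies 1.2 kcal/mol lower.

Subtracting the acetoxy member's reaction energy from the cyclopropyl member's gives the energy of a formal exchange: the cyclopropyl member's reaction forwards, the acetoxy member's backwards.

On going from B3LYP-D3(BJ)/def2-SVP to B3LYP-D3(BJ)/def2-TZVP the reaction energy of the acetoxy member shifts by +5.1 kcal/mol, the one of the cyclopropyl member by +5.4 kcal/mol; the difference was +0.9 kcal/mol and becomes +1.2 kcal/mol: a change of 0.3 kcal/mol.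

For 328 counted pairs from 315 reactions of the class, 0.5 kcal/mol is the median size of a difference's change, 5.0 kcal/mol that of a reaction energy's shift; in eight pairs out of ten the change is 1.1 kcal/mol or less; a lower member is named at B3LYP-D3(BJ)/def2-SVP in 225 pairs; at B3LYP-D3(BJ)/def2-TZVP that member stays lower in 195, gives way in none, and the call is too close in 30; the pairs counted for the class include this pair.

If a pair is a new one of this class, the difference at B3LYP-D3(BJ)/def2-SVP serves as the estimate at B3LYP-D3(BJ)/def2-TZVP, to within 1.1 kcal/mol eight times out of ten; in 195 of the 225 ranked pairs the lower member stays the same; single reaction energies are shifted at least twice as much, 5.0 kcal/mol against 0.5 kcal/mol in the median; what is measured is the change of level, not the error of either level.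

Held against that rule, this pair's difference changes by 0.3 kcal/mol, within the rule's 1.1 kcal/mol; and a ranking is possible at B3LYP-D3(BJ)/def2-TZVP (the acetoxy member lower) but not at B3LYP-D3(BJ)/def2-SVP.

How often such an estimate holds was counted on some computed cases of the class; for further cases it may hold less often.

With the geometries unchanged, a better level, ωB97M-V/def2-TZVP, gives reaction energies of -78.5 kcal/mol for the acetoxy member and -77.7 kcal/mol for the cyclopropyl member.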